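Which bonds have to be made and broken in `C[C@@H:3]1[O:9][CH:5]=[C:6]1c1ccc([N+](=O)[O-])cc1>>C/[CH:3]=[C:6](\c1ccc([N+](=O)[O-])cc1)[CH:5]=[O:9]`, and what becomes of its barrier between two kinds of calculation?

O9-C3 is the one bond that has to break, and no new connection between atoms has to be made: C6-C3 and O9-C5 are there as single bonds and each rises to a double bond, while C5-C6 drops to a single bond.

As drawn, from left to right, this step is a four-electron ring opening of a 2H-oxete.

Take the reactant atom by atom. It holds a four-membered ring of C3, O9, C5 and C6, with O9 as the one ring atom that is not carbon. C3 is the saturated ring carbon: it carries a methyl group and a hydrogen, it is a stereocentre, and it is bonded to O9 and to C6. C5 bears one hydrogen and stands between O9 and C6. C6 has no hydrogen; outside the ring it carries a benzene ring with a nitro group at the position opposite to C6. The drawn double bond of the ring lies between C5 and C6, and the ring oxygen O9 is attached directly to one end of it, at C5. None of the bonds of the methyl group or the nitro-bearing benzene ring stands among those that change.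

The product has no four-membered ring. Its new features are an aldehyde group, with O9 doubly bonded to C5, and a carbon-carbon double bond between C3 and C6. C3 keeps the methyl group and its hydrogen, and C6 now bears the aldehyde carbon and the benzene ring. The stereocentre at C3 is gone, and the new double bond is drawn with a defined geometry, the methyl group on the side opposite to C5.

The geometries come from B3LYP-D3(BJ)/def2-SVP; the barriers, electronic energies in the gas phase, count from the reactant at its lowest located minimum.

This step's barrier is 28.6 kcal/mol at M06-2X/def2-TZVP and 26.1 kcal/mol at ωB97M-V/def2-TZVP: it moves by -2.5 kcal/mol.

Eight of ten of the 206 steps of its class computed alike show a move between -3.1 kcal/mol and -2.3 kcal/mol, with a median of -2.7 kcal/mol: this step lies inside that span.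

A next step of this class computed alike: its barrier at M06-2X/def2-TZVP plus the class's median, give or take 0.4 kcal/mol, is what to expect at ωB97M-V/def2-TZVP: it held in eight of ten or more of these steps.

This step's own sum, 25.9 kcal/mol, misses its barrier at ωB97M-V/def2-TZVP by 0.2 kcal/mol: within the allowance.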